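`COc1cccc([C@@:7]2(C)[CH:9]=[CH:3][O:8]2)c1`

A methyl group and a phenyl ring with a methoxy group in the meta position sit on C7 in the step `COc1cccc([C@@:7]2(C)[CH:9]=[CH:3][O:8]2)c1>>COc1cccc(/[C:7](C)=[CH:9]/[CH:3]=[O:8])c1`. The step drawn here, read from left to right, is a four-electron ring opening of a 2H-oxete. The reactant holds a four-membered ring of one oxygen atom and three carbon atoms, with one carbon-carbon double bond inside the ring. In that ring C7 is the saturated carbon: it is bonded to O8 and to C9, and its other two bonds go to the methyl carbon and to the aryl ring. With four different groups on it, C7 is a stereocentre, drawn with one defined configuration. C9 and C3 are the two alkene carbons of the ring, joined by the C3-C9 double bond, and each carries one hydrogen atom and no other substituent. O8 is the ring oxygen, bonded to C3 and to C7: an enol ether oxygen on one side, and on the other a link to a tertiary benzylic carbon. The methoxy group stands on the aryl ring, outside the set of reacting atoms, and its bonds stay as drawn on both sides. Four bonds change among the four ring atoms. The O8-C7 bond breaks, and it is the one connection lost between the two structures. The C9-C7 bond rises to a double bond, the C3-C9 bond drops to a single bond, and the O8-C3 bond rises to a double bond. The product `COc1cccc(/[C:7](C)=[CH:9]/[CH:3]=[O:8])c1` is an open-chain unsaturated aldehyde: C3 now bears one hydrogen atom and a double bond to O8, and C7 bears the methyl group and the aryl ring at the end of the new double bond to C9, with the aryl ring and C3 drawn on opposite sides of it. Geometries from B3LYP-D3(BJ)/def2-SVP; on them electronic energies in the gas phase, barriers from the reactant at its lowest located minimum. +4.6 kcal/mol: by so much this step's barrier moves from B3LYP-D3(BJ)/def2-SVP, 20.1 kcal/mol, to ωB97M-V/def2-TZVP, 24.7 kcal/mol. The 206 steps of its class computed alike show +3.3 kcal/mol in the median for that change, eight of ten between +2.5 kcal/mol and +4.7 kcal/mol: this step lies inside that span. In eight of ten or more of these steps the class's median, added to the barrier at B3LYP-D3(BJ)/def2-SVP, gave the barrier at ωB97M-V/def2-TZVP to within 1.4 kcal/mol: on a next step of the class computed alike allow for that much. For this step too the sum came within the allowance: 23.4 kcal/mol, 1.3 kcal/mol from its barrier at ωB97M-V/def2-TZVP.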